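I have a nitrone and an alkyne here: what does the barrier of their step come to in two kinds of calculation, and what do I allow for on a next step of the same class?

Let us begin with the drawing, and with the groups that sit on and next to the reacting atoms: `C=CC[N+:4](=[CH2:2])[O-:3].C[C:9]#[C:8]Br>>C=CC[N:4]1[CH2:2][C:9](C)=[C:8](Br)[O:3]1`. As drawn, from left to right, this step is a 1,3-dipolar cycloaddition of a nitrone to an alkyne.

In `C=CC[N+:4](=[CH2:2])[O-:3]` the nitrogen N4 has a formal positive charge and three neighbours. These are an allyl group, the oxygen O3 with its formal negative charge, and the methylene carbon C2, which is joined to N4 by a double bond. C2 bears two hydrogens and no other group. The allyl group has a carbon-carbon double bond of its own, separated from N4 by one methylene group, and it stands unchanged on both sides of the reaction.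

In `C[C:9]#[C:8]Br` the atoms C9 and C8 are the two carbons of the triple bond. C9 bears a methyl group, and C8 bears a bromine atom.

Now pair up the ends. Two bonds form, C2-C9 and O3-C8: the methylene carbon joins the carbon with the methyl group, and the oxygen joins the carbon with the bromine. C2-N4 drops to a single bond, and C9-C8 goes from a triple bond to a double bond. At the saddle point the reacting atoms form a ring of five atoms.

What is new in `C=CC[N:4]1[CH2:2][C:9](C)=[C:8](Br)[O:3]1` is a five-membered ring that holds both new bonds and a carbon-carbon double bond between the methyl-bearing and the bromine-bearing carbon. The formal charges on N4 and O3 are gone.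

On geometries from B3LYP-D3(BJ)/def2-SVP throughout: electronic energies in the gas phase, with barriers from the separated molecules. At B3LYP/def2-SVP this step's barrier is 17.8 kcal/mol, at B3LYP-D3(BJ)/def2-SVP 9.5 kcal/mol: a move by -8.3 kcal/mol. Its class, 194 steps computed alike, has a median of -7.7 kcal/mol for that change, with eight of ten from -9.1 kcal/mol to -6.1 kcal/mol: this step lies inside that span. The barrier at B3LYP/def2-SVP with the class's median added came within 1.6 kcal/mol of the barrier at B3LYP-D3(BJ)/def2-SVP in eight of ten or more of these steps: allow for as much on a next step of the class. For this step too the sum came within the allowance: 10.1 kcal/mol, 0.6 kcal/mol from its barrier at B3LYP-D3(BJ)/def2-SVP.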